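`O[CH:4]=[O:8].C=N[NH:1][NH2:7]`

Six atoms make up the ring in which everything happens: N1, H1, C4, O8, H7 and N7. Four of them are heavy atoms and two are hydrogens, each hydrogen standing between a nitrogen and an atom of the carbonyl group. The two partners are `O[CH:4]=[O:8]` and `C=N[NH:1][NH2:7]`, and the whole change is `O[CH:4]=[O:8].C=N[NH:1][NH2:7]>>O[CH2:4][OH:8].[H]/[N:7]=[N:1]\N=C`.

What has to happen can be read from the drawings. H1 leaves its nitrogen, so H1-N1 breaks, and C4-H1 forms. H7 leaves the other nitrogen, so H7-N7 breaks, and O8-H7 forms. The bond N1-N7 rises to a double bond, and C4-O8 drops to a single bond. The products are `OCO` and `[H]/N=N\N=C`.

Three questions are open. Do the two hydrogens cross in one motion or one by one? Where on the path does the transition state lie? How high is it?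

Two conventions are needed for what comes next. For the energies, unless something else is named, an energy here is an electronic energy at B3LYP-D3(BJ)/def2-SVP in the gas phase, and a barrier is counted from the complex of the two partners. For the bonds, by bond order is meant the Wiberg bond order in the IAO basis, by charge the IAO charge.

Where do the two hydrogens stand near the reactant end of the path? The things to look at are the two nitrogen-hydrogen distances and the gaps to carbon and oxygen. The calculation finds that at 23% of the stretch of the path in which the bonds change the electronic energy at B3LYP-D3(BJ)/def2-SVP in the gas phase is 30.3 kcal/mol above the complex of the two partners, with C4-H1 at 1.71 Å (bond order 0.08), O8-H7 at 1.57 Å (0.11), H1-N1 at 1.03 Å (0.83), H7-N7 at 1.02 Å (0.81).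

Does the path pause anywhere between the two ends? According to the calculation, the path has a single stage.

How do the two new bonds relate to each other? The calculation finds that along the path C4-H1 and O8-H7 change together. And the two bonds that are given up? Here along the path H1-N1 and H7-N7 change together.

Where is the top of the path? The calculation finds that the transition state lies at 50% of the stretch of the path in which the bonds change. By a second yardstick, judged by how far the bond changes have come, the transition state is central.

How high is that top? For the climb the calculation gives a barrier of 57.3 kcal/mol in electronic energy above the complex of the two partners at B3LYP-D3(BJ)/def2-SVP in the gas phase. On the same geometries, the second method gives a barrier of 66.0 kcal/mol in electronic energy above the complex of the two partners at ωB97M-V/def2-TZVP//B3LYP-D3(BJ)/def2-SVP in the gas phase.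

What remains is the product end. The points of interest there are the hydrogens on their new atoms, the distances back to the two nitrogens, and the energy of the pair that has been made. The calculation finds that at 98% of the stretch of the path in which the bonds change the electronic energy at B3LYP-D3(BJ)/def2-SVP in the gas phase is 38.8 kcal/mol above the complex of the two partners, with C4-H1 at 1.10 Å (bond order 0.89), O8-H7 at 0.98 Å (0.77), H1-N1 at 1.97 Å (0.04), H7-N7 at 1.74 Å (0.11).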